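For the step `N#CC[C:8]([CH2:9]C#N)=[O+:1][O-:3]>>N#CC/[C:8](=[CH:9]\C#N)[O:1][OH:3]`, what barrier does each of two kinds of calculation give, and what allowance belongs to a next step of its class?

H9-O3 has to be made and H9-C9 has to be broken. The step drawn here, read from left to right, is a 1,4-shift of a hydrogen from the syn alkyl group of a carbonyl oxide to its end oxygen. The reactant `N#CC[C:8]([CH2:9]C#N)=[O+:1][O-:3]` is a carbonyl oxide: C8 is double-bonded to O1, which bears a formal positive charge, and O1 is singly bonded to O3, which bears a formal negative charge. C8 carries two cyanomethyl groups. One of them joins C8 through C9, the methylene carbon that holds H9 and a cyano group. In the product `N#C/[CH:9]=[C:8](\CC#N)[O:1][OH:3]`, a vinyl hydroperoxide, C9-C8 rises to a double bond and C8-O1 drops to a single bond. O3 now bears the former H9, and both formal charges are gone.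

Both barriers are electronic energies in the gas phase, counted from the reactant at its lowest located minimum, on geometries from B3LYP-D3(BJ)/def2-SVP. From B3LYP/def2-SVP to B3LYP-D3(BJ)/def2-SVP this step's barrier goes from 10.8 kcal/mol to 11.1 kcal/mol: by +0.3 kcal/mol. In its class the 63 steps computed alike have a median move of +0.2 kcal/mol; eight of ten moves range from -0.4 kcal/mol to +1.9 kcal/mol: this step lies inside that span. In the median the class hardly moves, by +0.2 kcal/mol: what matters is the allowance; on a next step computed alike the B3LYP/def2-SVP barrier and the class's median together estimate the barrier that B3LYP-D3(BJ)/def2-SVP would give, allowance 1.7 kcal/mol: no fewer than eight of ten counted steps lay within the allowance. Before anything is added, this step's two barriers stand 0.3 kcal/mol apart; the sum with the median, 11.0 kcal/mol, is 0.1 kcal/mol off, within the allowance. This step is itself among the 63 steps counted.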